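`C[c:3]1[n:11][cH:6][cH:5][n:1][n:2]1.CS/[CH:7]=[CH:9]/C`

A methyl group sits on C3 of the six-membered ring, and C3 stands between the two nitrogens N2 and N11. C5 and C6 each carry one hydrogen, and C5 is bonded to N1. On the alkene, C7 bears a methylthio group and C9 a methyl group, each carbon keeps one hydrogen, and the two groups stand trans across the double bond. The reaction as drawn is `C[c:3]1[n:11][cH:6][cH:5][n:1][n:2]1.CS/[CH:7]=[CH:9]/C>>CS[C@@H:7]1[C@:3]2(C)[N:11]=[CH:6][C@@H:5]([N:1]=[N:2]2)[C@H:9]1C`. The ring holds three nitrogens and three carbons, and C3 and C5 stand opposite each other in it, with N2 and N1 on one side and N11 and C6 on the other. The alkene adds across the ring at these two positions, and two bonds form: C3-C7 and C5-C9. In the orientation drawn, C7, the carbon with the sulfur, is joined to the methyl-bearing C3, and C9 is joined to C5, which has a hydrogen. C3 ends with four single bonds, to its methyl group, N2, N11 and C7. C5 likewise ends with four single bonds, to its hydrogen, N1, C6 and C9. The product is bicyclic: C3 and C5 are bridgeheads, linked by three bridges of two atoms each, namely N2 and N1, N11 and C6, and C7 and C9. The methylthio group stays on C7 and the methyl group stays on C9. How high is the barrier to this step? No structure was relaxed in a solvent: each number there rests on single points at the gas-phase geometries and is set against the gas phase; energies are electronic, at B3LYP-D3(BJ)/def2-SVP, the barrier counted from the complex of the two partners; 0.5 kcal/mol or less counts as about the same. For this cycloaddition the calculation gives a barrier of 27.3 kcal/mol in the gas phase. Acetonitrile lowers the barrier by 0.7 kcal/mol in the conductor-like model and lowers it by 0.5 kcal/mol in SMD: the second counts as about the same as in the gas phase. Toluene lowers the barrier by 0.3 kcal/mol in the conductor-like model and raises it by 0.2 kcal/mol in SMD: both count as about the same as in the gas phase. Acetonitrile and toluene leave the barrier about where the other does, 0.4 kcal/mol apart, both in the conductor-like model. The charges are IAO charges. The labelled atoms are the ring atoms C3, N11, C6, C5, N1 and N2 and the alkene carbons C7 and C9; at them C3-C7 and C5-C9 form, C7-C9 drops to a single bond, N2-N1 and N11-C6 rise to double bonds, and C3-N2, N1-C5, C3-N11 and C6-C5 drop to single bonds. The labelled atoms bear about as much charge, whatever its sign, at the transition state as at the reactant end of the path. Of every 100 steps computed alike whose labelled atoms bear about as much charge, signs aside, at the transition state, acetonitrile in the conductor-like model lowers the barrier in 51, leaves it about the same in 33 and raises it in 16: this step is one of the 51 with the lower barrier; in SMD acetonitrile leaves this step's barrier about the same.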